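One bond has to be made and one broken in `c1cncc([C:1]2=[CH:5][C@@H:7]([SiH3:2])[CH:3]=[CH:8]2)c1>>c1cncc([C:1]2=[CH:8][C@H:3]([SiH3:2])[CH:7]=[CH:5]2)c1`. Si2-C3 forms. Si2-C7 breaks. The reactant is a cyclopentadiene: a five-membered carbon ring with two double bonds and one saturated ring carbon. That saturated carbon is C7, which carries the silyl group and one hydrogen. Its two ring neighbours are C5 and C3. Going round the ring, the atoms run C1, C5, C7, C3, C8 and back to C1, and the double bonds as drawn are C1-C5 and C3-C8. C1 bears a pyridine ring, bound through its beta carbon, and C3, C5 and C8 each bear one hydrogen. C3 and C7 are directly bonded, so the silyl group passes to the adjacent ring carbon. The carbon ring itself stays intact. The double bonds change places in the same step. C7 gives up silicon and C7-C5 rises to a double bond. C1-C5 drops to a single bond, and C8-C1 rises to a double bond. C3-C8 drops to a single bond, and C3 becomes the new saturated ring carbon, with the silyl group and one hydrogen. The pyridine ring stays on C1 throughout. Read as constitutions, reactant and product are one and the same compound. Their two drawings differ in the sense of the stereocentre alone, so the step turns one enantiomer into its mirror image. What remains to ask is how high the saddle point between them lies.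

No structure was relaxed in a solvent: each number there rests on single points at the gas-phase geometries and is set against the gas phase; energies are electronic, at B3LYP-D3(BJ)/def2-SVP, the barrier counted from the minimum at the reactant end of the path; 0.5 kcal/mol or less counts as about the same. The shift of the silyl group from C7 to C3 has a barrier of 14.1 kcal/mol in the gas phase. With the conductor-like model, acetonitrile lowers the barrier by 0.3 kcal/mol; toluene lowers it by 0.1 kcal/mol: both count as about the same as in the gas phase. With SMD, acetonitrile lowers the barrier by 0.2 kcal/mol; toluene leaves it unchanged to the tenth of a kcal/mol: both count as about the same as in the gas phase. Which of the two continuum models is used, the conductor-like one or SMD, moves the barrier by no more than 0.5 kcal/mol for either solvent. Charges are IAO charges. The labelled atoms are, as drawn, Si2 and the ring carbons C1, C3, C5, C7 and C8: Si2-C3 forms, Si2-C7 breaks, C7-C5 and C8-C1 rise to double bonds, and C3-C8 and C1-C5 drop to single bonds. At the transition state the labelled atoms bear about as much charge, signs aside, as at the reactant end of the path. Of every 100 steps computed alike whose labelled atoms bear about as much charge, signs aside, at the transition state, acetonitrile in the conductor-like model lowers the barrier in 51, leaves it about the same in 33 and raises it in 16: this step is one of the 33 with about the same barrier; in SMD acetonitrile leaves this step's barrier about the same.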